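In `C[Si](C)(C)C[SiH2:7][C:5](C)=[O:3]>>C[Si](C)(C)C[SiH2:7][O:3][C:5]C`, the bond to be made is Si7-O3, which forms. The bond to be broken is Si7-C5, which breaks. Si7 passes between two atoms that are joined to each other, from the carbon of a carbonyl group to the oxygen of the same group. In the reactant, C5 is that carbonyl carbon: it bears a methyl group and Si7, and it is doubly bonded to O3. Si7 bears two hydrogens and a methylene group. That methylene carbon carries a trimethylsilyl group, which places a second silicon atom one carbon away from Si7. This second silicon atom is bonded to none of the reacting atoms. The carbon-oxygen bond C5-O3 drops to a single bond, and the product is a carbene: C5 now bears just its methyl group and O3, and O3 bridges C5 and Si7 as the oxygen of a new silicon-oxygen link.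

A card (the numbers of one class's reactions, counted together) of this reaction's class rests on 48 reactions that we have computed ourselves; each is, as drawn, a 1,2-shift of silicon from carbon to oxygen in an acylsilane; they all start from an acylsilane with three hydrogens or three methyl groups on silicon, or an acetylsilane with two hydrogens and a carbon group on silicon. At ωB97M-V/def2-TZVP//B3LYP-D3(BJ)/def2-SVP in the gas phase, all energies are electronic; a barrier counts from the minimum at the reactant end of the path. The card's barriers: median 29.3 kcal/mol; eight in ten from 27.7 kcal/mol to 30.5 kcal/mol. For a member left out, the estimate by the others' median lies 0.9 kcal/mol from its calculated barrier on the mean; it comes within two kcal/mol for 85% of the members. Estimated from the other members alone, this reaction's barrier is 29.3 kcal/mol. The barrier that the calculation finds for this reaction is 28.8 kcal/mol. Among the card's barriers this one lies inside the span that holds eight of ten. At 0.5 kcal/mol too high, the estimate's miss is smaller than the card's mean error of 0.9 kcal/mol. At the saddle point, Si7-O3: between 1.81 Å and 1.89 Å in eight of ten of the card's reactions, 1.84 Å by the card's estimate, 1.84 Å in the calculation; Si7-C5: between 2.04 Å and 2.09 Å in eight of ten of the card's reactions, 2.06 Å by the card's estimate, 2.06 Å in the calculation.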